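The opening thought on seeing `C[n:3]1[n:1][c:5](-c2ccc([N+](=O)[O-])cc2)[o:9][c:4]1=O>>C[N-:3][N+:1]#[C:5]c1ccc([N+](=O)[O-])cc1.O=[C:4]=[O:9]` goes to the five-membered ring, where two bonds break. As drawn, from left to right, this step is a loss of carbon dioxide from a 1,3,4-oxadiazol-2(3H)-one to a nitrile imine. The ring is built from N1, N3, C4, O9 and C5. N3 bears the methyl group, C4 bears the exocyclic oxygen, and C5 bears the nitrophenyl group. C5-O9 and N3-C4 are the two bonds that break. C4 leaves with O9 and the exocyclic oxygen as carbon dioxide, in which C4-O9 is drawn double. The other product keeps N1, N3 and C5 as a chain. In that chain C5-N1 is drawn triple, N1 carries a positive formal charge, and N3 carries a negative one. The aryl ring and its nitro group are drawn alike on both sides.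

The forecaster reasoned that the ring would be given up for a dipole of elevated energy. It thought that carbon dioxide and the fragmentation itself would be the only gain, and it expected the barrier to reflect that costly trade. The forecaster also reasoned that the two bonds would break out of step. Breaking C5-O9 first should put positive charge on C5 as a nitrilium and negative charge on the oxygen-carbon-oxygen unit. The forecaster judged that distribution comfortable. Breaking N3-C4 first should leave an acylium-like carbon, and the forecaster judged that far less favourable. It expected C5-O9 to be stretched much further than N3-C4 at the transition state. The forecaster reasoned that high-energy products and the release of a very stable molecule would place the transition state roughly midway along the path.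

The level is ωB97M-V/def2-TZVP//B3LYP-D3(BJ)/def2-SVP in the gas phase and the energies are given in free energy (harmonic, 1 M), unless something else is named; a barrier is counted from the minimum at the reactant end of the path. Between the two ends of the path the calculation finds a reaction energy in free energy (harmonic, 1 M) between the minima at the two ends of the path at ωB97M-V/def2-TZVP//B3LYP-D3(BJ)/def2-SVP in the gas phase that comes to 40.5 kcal/mol. The saddle point on this path has a single imaginary frequency of 247i cm-1. The climb to it comes out as a barrier of 57.9 kcal/mol in free energy (harmonic, 1 M) above the minimum at the reactant end of the path at ωB97M-V/def2-TZVP//B3LYP-D3(BJ)/def2-SVP in the gas phase. The blind forecast of 37.0 kcal/mol for the barrier in free energy (harmonic, 1 M) above the minimum at the reactant end of the path at ωB97M-V/def2-TZVP//B3LYP-D3(BJ)/def2-SVP in the gas phase came out 20.9 kcal/mol too low.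

Now the two breaking bonds, one at a time. The optimised structures have C5-O9 at 1.36 Å at the reactant end of the path and C5-O9 at 2.44 Å at the transition state. The forecast of 2.15 Å for C5-O9 came out 0.29 Å too short. The second ring bond starts with N3-C4 at 1.38 Å at the reactant end of the path and arrives at N3-C4 at 1.69 Å at the transition state. The forecast of 1.75 Å for N3-C4 came out 0.06 Å too long, which counts as a hit.

The electronic side of the change comes next. The charges are IAO charges and the bond orders are of Wiberg's kind, in the IAO basis, at B3LYP-D3(BJ)/def2-SVP. Among the bonds that remain stand a C5-N1 bond order of 2.18 at the transition state, a C4-O9 bond order of 1.59 and an N1-N3 bond order of 1.30. For the breaking pair, the bond order of C5-O9 at the transition state, 0.12, is smaller than that of N3-C4, 0.59.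

The motion across the saddle point is the following question. C5-O9 makes up 66% of the stretching of the two breaking bonds in the imaginary mode, and N3-C4 makes up 34% of the stretching of the two breaking bonds in the imaginary mode. The sequence of the two cleavages can then be read along the path. Along the path the bonds change in one stage, with a synchronicity of 0.72 at the transition state. Along the path N3-C4 lags behind C5-O9.

The remaining question is the position of the saddle point on the path. C5-O9 has covered 88% of the way to its product bond order at the transition state, and N3-C4 has covered 49% of the way to its product bond order. On average the two breaking bonds stand at 69% of their change in bond order. The blind forecast that the transition state would be central does not hold: the saddle point is late.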